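Reading the drawing for what stands on and next to the reacting atoms, here is the whole reaction: `Cl[C:5]#[N+:9][O-:8].COc1ccc(C[C:7]#[CH:2])cc1>>COc1ccc(C[c:7]2[c:5](Cl)[n:9][o:8][cH:2]2)cc1`. As drawn, from left to right, this step is a 1,3-dipolar cycloaddition of a nitrile oxide to an alkyne.

Nitrile oxide first, `[O-:8][N+:9]#[C:5]Cl`. It is a short chain: chlorine on C5, a triple bond from C5 to N9, a single bond from N9 to O8. N9 carries the formal positive charge and O8 the formal negative one, so the molecule is neutral overall. Chlorine is the one substituent at C5; O8 is bonded to N9 alone.

Now the alkyne, `[CH:2]#[C:7]Cc1ccc(OC)cc1`. The triple bond C7-C2 stands at the end of the chain. C2 bears a hydrogen. C7 bears a methylene group, and that methylene links to a benzene ring with a methoxy group at the position opposite. Note for later: the ring and the methoxy group are separated from C7 by the methylene, so the substituents directly on the alkyne are one hydrogen and one methylene carbon.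

Bonds, then. Two bonds form. C5-C7 forms between the chlorine-bearing carbon and the alkyne carbon with the methylene. O8-C2 forms between the oxygen and the alkyne carbon with the hydrogen. Writing the product ring with alternating bonds, C5-N9 drops from triple to a double bond, and C7-C2 drops from triple to a double bond as well. N9-O8 is drawn as a single bond on both sides of the arrow. The formal charges on N9 and O8 are gone from the drawn product.

At the saddle point, the reacting atoms C5, N9, O8, C2 and C7 form a ring of five atoms.

New in the product is a five-membered ring of three carbons, one nitrogen and one oxygen, bearing chlorine on C5, the methylene group on C7 and hydrogen on C2.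

B3LYP-D3(BJ)/def2-SVP for energies, geometries and harmonic frequencies alike, ideal gases at 298.15 K and 1 atm each; in this class two molecules meet at the saddle point, and barriers count from the separated molecules. Added here are the changes in zero-point energy and thermal enthalpy and the entropy term, which is minus the temperature times the change in entropy. This reaction's barrier: 5.0 kcal/mol in electronic energy, 19.7 kcal/mol in free energy; the correction is +14.7 kcal/mol. Two molecules become one unit at the saddle point, so free motion turns into vibration: the entropy term alone comes to +14.8 kcal/mol. Four in five of 118 counted reactions of the class show a correction from +11.8 kcal/mol to +15.2 kcal/mol, median +13.4 kcal/mol; here it lies inside that range. For a further reaction of the class: its electronic barrier plus 13.4 kcal/mol, margin 1.8 kcal/mol: enough in at least four of five counted reactions. This reaction's own sum, 18.4 kcal/mol, misses the computed 19.7 kcal/mol by 1.3 kcal/mol: inside the margin.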